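Let us begin with what the two paths share, and that is all of the starting material. On the board stand the same two molecules for both, `C[C:6](C)=[S+:8][O-:9]` and `CC[C:4]#[CH:7]`. In the sulfur compound, C6 carries two methyl groups and is double-bonded to S8, and S8 is bonded to O9; as drawn, S8 has a formal positive charge and O9 a formal negative one. In the other molecule, C4 carries the ethyl group, C7 carries a hydrogen, and a triple bond joins the two. We take the chain C6, S8, O9 and bring its two ends onto the two ends of that triple bond. Two new bonds form, and a five-membered ring results on either path. C6-S8 drops to a single bond, and what was the triple bond stands in the ring as a double bond.

The paths part at one point only: the triple bond has two different ends, so it can be laid onto the chain in two ways. On the substituted carbon at carbon path, `C[C:6](C)=[S+:8][O-:9].CC[C:4]#[CH:7]>>CC[C:4]1=[CH:7][O:9][S:8][C:6]1(C)C`, C6-C4 and O9-C7 form, and the product is `CCC1=COSC1(C)C`. On the substituted carbon at oxygen path, `C[C:6](C)=[S+:8][O-:9].CC[C:4]#[CH:7]>>CC[C:4]1=[CH:7][C:6](C)(C)[S:8][O:9]1`, C6-C7 and O9-C4 form, and the product is `CCC1=CC(C)(C)SO1`. The two rings hold the same atoms in a different sequence.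

One convention goes on the board now: charges are IAO charges and bond orders are Wiberg bond orders in the IAO basis, at B3LYP-D3(BJ)/def2-SVP. Our questions are plain. How far apart are the reacting atoms at each transition state? How high is each barrier, and which path has the lower one? Where do the two saddle points differ in charge?

We take the substituted carbon at carbon path and look at its two forming bonds, in a ring of five reacting atoms. The optimised structure has C6-C4 at 2.29 Å and O9-C7 at 2.08 Å at the transition state of the substituted carbon at carbon path. How do the two bonds stand relative to each other? At the transition state of the substituted carbon at carbon path, C6-C4 and O9-C7 are about equally far along.

Now we turn the triple bond round and go to the substituted carbon at oxygen path, again with a ring of five reacting atoms. Here we meet C6-C7 at 2.16 Å and O9-C4 at 2.24 Å at the transition state of the substituted carbon at oxygen path. Where do these saddle points lie along their paths? In the calculation, the transition state is early in both paths.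

How high are they, then? We need a common reference for the energies: barriers are counted from the separated molecules; unless something else is named they are given in electronic energy, in the gas phase, at ωB97M-V/def2-TZVP//B3LYP-D3(BJ)/def2-SVP. The calculation tells us that from the substituted carbon at oxygen path to the substituted carbon at carbon path the barrier in electronic energy above the separated molecules at ωB97M-V/def2-TZVP//B3LYP-D3(BJ)/def2-SVP in the gas phase goes up by 2.9 kcal/mol, from 23.1 kcal/mol to 26.0 kcal/mol. With both barriers on the board, the substituted carbon at oxygen path is favoured over the substituted carbon at carbon path, of the paths computed. We can also put the same pair of barriers at the geometry's own level: the barrier in electronic energy above the separated molecules at B3LYP-D3(BJ)/def2-SVP in the gas phase on the substituted carbon at carbon path, 16.1 kcal/mol, is higher than that on the substituted carbon at oxygen path, 13.7 kcal/mol. And the far end of each path, the finished ring? There, the reaction energy in electronic energy between the separate, relaxed molecules of the two sides at ωB97M-V/def2-TZVP//B3LYP-D3(BJ)/def2-SVP in the gas phase on the substituted carbon at carbon path, -45.5 kcal/mol, is higher than that on the substituted carbon at oxygen path, -49.2 kcal/mol.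

Next we go through the saddle points atom by atom, and we start at the carbon with the two methyl groups. For C6, the charge on C6 at the transition state of the substituted carbon at oxygen path, -0.09 e, and that at the transition state of the substituted carbon at carbon path, -0.10 e, are about the same. We move on to the two carbons of the triple bond. The calculation has a charge of -0.09 e on C4 at the transition state of the substituted carbon at carbon path and a charge of -0.14 e on C7. Those two carbons also carry a charge of -0.27 e on C7 at the transition state of the substituted carbon at oxygen path and a charge of 0.06 e on C4. That leaves O9, the atom with the formal negative charge in the drawing. At this atom, the charge on O9 at the transition state of the substituted carbon at oxygen path, -0.73 e, is more negative than that at the transition state of the substituted carbon at carbon path, -0.69 e. Does the charge on O9 at the transition state go along with the barrier here?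

In this pair the lower barrier in electronic energy above the separated molecules at ωB97M-V/def2-TZVP//B3LYP-D3(BJ)/def2-SVP in the gas phase goes with the more negative charge on O9 at the transition state.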